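Reacting atoms and the groups on them, as drawn: `F[C:8]F.COC[C:5](C)=[CH2:9]>>COC[C@@:5]1(C)[C:8](F)(F)[CH2:9]1`. The step drawn here, read from left to right, is an addition of a singlet carbene to an alkene (cyclopropanation). Two molecules stand on the left. C8 is the carbene carbon of difluorocarbene, and its only substituents are two fluorines. The other molecule is an alkene with its double bond between C5 and C9. C5 carries a methyl group and a methoxymethyl group, while C9 is a methylene end with two hydrogens. One molecule stands on the right: a cyclopropane, with a three-membered carbon ring. C8-C9 and C8-C5 are the two new bonds, and C9-C5 drops to a single bond. Every atom on the left appears in the product. C5 now has four different neighbours: the methyl group, the methoxymethyl group, C8 and C9, and the drawing gives that centre one configuration. Only the level of the energy changes: the geometries are those of B3LYP-D3(BJ)/def2-SVP; electronic energies in the gas phase are used throughout; each reaction energy is taken between the separate, relaxed molecules of the two sides. From M06-2X/def2-TZVP to ωB97M-V/def2-TZVP this step's reaction energy goes from -53.9 kcal/mol to -50.5 kcal/mol; the shift is +3.4 kcal/mol. For this class (134 counted steps), the median shift is +2.9 kcal/mol and eight of ten fall between +2.3 kcal/mol and +3.4 kcal/mol; this step is among those counted and lies at the upper end of that span. With a further step of this class in hand, add 2.9 kcal/mol to its reaction energy at M06-2X/def2-TZVP to estimate the one at ωB97M-V/def2-TZVP; the margin is 0.6 kcal/mol, as far as that span reaches from the median; what the margin covers is the shift's spread among the counted steps, not the error of either level. On this step: -53.9 kcal/mol plus 2.9 kcal/mol gives -51.0 kcal/mol; the value computed at ωB97M-V/def2-TZVP is -50.5 kcal/mol, a gap of 0.5 kcal/mol, inside the margin.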